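I read the structures. In the 4-(trifluoromethyl)phenyl member, `FC(F)(F)c1ccc([CH2:1]/[CH:10]=[CH:2]\[CH:9]=[CH:11]/[CH:6]=[CH2:7])cc1>>FC(F)(F)c1ccc(/[CH:1]=[CH:10]/[CH:2]=[CH:9]\[CH:11]=[CH:6]/[CH3:7])cc1`, C1 carries H1 and the ring. In the tert-butyl member, `CC(C)(C)[CH2:1]/[CH:10]=[CH:2]\[CH:9]=[CH:11]/[CH:6]=[CH2:7]>>CC(C)(C)/[CH:1]=[CH:10]/[CH:2]=[CH:9]\[CH:11]=[CH:6]/[CH3:7]`, C1 carries H1 and the tert-butyl group. The rest is the same: C1 is joined to C10, and the chain runs through C2, C9, C11 and C6 to the methylene end, C7.

Now the bonds. H1-C1 breaks and H1-C7 forms. C1-C10, C2-C9 and C11-C6 each rise to a double bond. C10-C2, C9-C11 and C6-C7 each drop to a single bond. The one change stands on C1, an atom that loses a bond.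

What should that change do? The forecaster reasoned that C1 would turn towards trigonal at the transition state. It argued that the ring should then overlap with the developing orbital on C1. It thought this overlap would weaken the breaking bond. It expected the trifluoromethyl group to reduce that help only slightly. The tert-butyl group was expected to offer no such conjugation. The forecaster expected the 4-(trifluoromethyl)phenyl member to have the lower barrier, and it guessed a size for the gap.

Barriers are counted from the reactant at its lowest located minimum; unless something else is named they are given in electronic energy, in the gas phase, at ωB97M-V/def2-TZVP//B3LYP-D3(BJ)/def2-SVP. The blind forecast that the 4-(trifluoromethyl)phenyl member would have the lower barrier holds: the barrier in electronic energy above the reactant at its lowest located minimum at ωB97M-V/def2-TZVP//B3LYP-D3(BJ)/def2-SVP in the gas phase for the tert-butyl member, 27.5 kcal/mol, is higher than that for the 4-(trifluoromethyl)phenyl member, 25.0 kcal/mol. On the size of the gap, the blind forecast of 2.5 kcal/mol for the gap by which the 4-(trifluoromethyl)phenyl member would lie below the other, both barriers taken in electronic energy above the reactant at its lowest located minimum at ωB97M-V/def2-TZVP//B3LYP-D3(BJ)/def2-SVP in the gas phase, came out exactly right, which counts as a hit. I record the effect of the swap on C1: the barrier in electronic energy above the reactant at its lowest located minimum at ωB97M-V/def2-TZVP//B3LYP-D3(BJ)/def2-SVP in the gas phase of the 4-(trifluoromethyl)phenyl member lies 2.5 kcal/mol below that of the tert-butyl member.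

I turn to the two transition states. Charges are IAO charges and bond orders are Wiberg bond orders in the IAO basis, at B3LYP-D3(BJ)/def2-SVP. The swap sits on C1, and H1-C1 breaks there. I weigh that bond against H1-C7 in each member. At the transition state of the 4-(trifluoromethyl)phenyl member, H1-C1 and H1-C7 are about equally far along. H1-C1 and H1-C7 are about equally far along at the transition state of the tert-butyl member. On the position along the path, the transition state is central in both members.

Next I put the progress and the charges around H1 side by side. The two members are about the same in the share of its change in bond order that H1-C7 has made, the share of its change in bond order that H1-C1 has made, the charge on H1 and the charge on C7, all at the transition state. I stay with the carbon that bears the group. At C1 the calculation has a charge of -0.20 e on C1 at the transition state of the 4-(trifluoromethyl)phenyl member, beside a charge of -0.18 e on C1 at the transition state of the tert-butyl member.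

Now the end of the step. The reaction energy in electronic energy between the separate, relaxed molecules of the two sides at ωB97M-V/def2-TZVP//B3LYP-D3(BJ)/def2-SVP in the gas phase for the tert-butyl member, -1.9 kcal/mol, is higher than that for the 4-(trifluoromethyl)phenyl member, -4.6 kcal/mol.

Last comes the method that gave the geometries: the barrier in electronic energy above the reactant at its lowest located minimum at B3LYP-D3(BJ)/def2-SVP in the gas phase for the 4-(trifluoromethyl)phenyl member, 18.1 kcal/mol, is lower than that for the tert-butyl member, 21.4 kcal/mol.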